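Exam question: for the addition of the nitrile sulfide to the alkene drawn below, name the bonds that change and trace the path from the reactant end to the product end, placing the transition state and the barrier.

At the reactant end stand `c1ccc([C:8]#[N+:6][S-:7])cc1` and `CC[C:9](C)=[CH2:1]`, and the product on the right is `CC[C@:9]1(C)[C:8](c2ccccc2)=[N:6][S:7][CH2:1]1`. The step drawn here, read from left to right, is a 1,3-dipolar cycloaddition of a nitrile sulfide to an alkene.

Read the nitrile sulfide from carbon to sulfur: C8 carries the phenyl ring and is triply bonded to N6, N6 carries a positive formal charge and is joined to S7, and S7 carries a negative formal charge. In the alkene, C9 bears a methyl and an ethyl group and is doubly bonded to the methylene end C1. Nothing links the two molecules at this end of the path.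

In the product the phenyl ring stays on C8 and the methyl and ethyl groups stay on C9. The product holds a five-membered ring and carries no formal charges. Two bonds must form: C8-C9 joins the nitrile carbon to the substituted alkene carbon, and S7-C1 joins sulfur to the methylene end. C9-C1 drops to a single bond. C8-N6 is drawn as a triple bond on the left and as a double bond on the right.

What the drawings leave open is the energy along this path and the place of the transition state on it. What follows is electronic energy at B3LYP-D3(BJ)/def2-SVP in the gas phase, with each barrier counted from the complex of the two partners, wherever nothing else is named. Charges are IAO charges and bond orders are Wiberg bond orders in the IAO basis. As for the shape of the path, along the path the bonds change in one stage.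

The atoms to look at on the climb are C8 and C9 for the one new bond, S7 and C1 for the other. 25% of the way along the stretch of the path in which the bonds change, the electronic energy at B3LYP-D3(BJ)/def2-SVP in the gas phase lies 15.6 kcal/mol above the complex of the two partners; C8-C9 measures 2.48 Å (bond order 0.14), S7-C1 measures 2.71 Å (0.18).

Where does the transition state lie on this stretch? The transition state lies at 40% of the stretch of the path in which the bonds change. Is that transition state early or late? Early or late is judged here by the bond orders: on average the two forming bonds have come 31% of their way at the transition state (early under 40%, late over 60%), which makes it early; the place on the way, in per cent of the stretch, is a second measure. How high is the barrier at this saddle point? The calculation gives a barrier of 17.3 kcal/mol above the complex of the two partners, in electronic energy at B3LYP-D3(BJ)/def2-SVP in the gas phase. Beside it stands a barrier of 19.7 kcal/mol above the complex of the two partners, in electronic energy at ωB97M-V/def2-TZVP//B3LYP-D3(BJ)/def2-SVP in the gas phase.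

Past the saddle point, the bonds to read are again C8-C9 and S7-C1. 76% of the way along the stretch of the path in which the bonds change, the electronic energy at B3LYP-D3(BJ)/def2-SVP in the gas phase lies 1.0 kcal/mol above the complex of the two partners; C8-C9 measures 1.82 Å (bond order 0.77), S7-C1 measures 2.31 Å (0.77).

The path goes on beyond the point at 76% of that stretch: the energy there is still 30.2 kcal/mol above the minimum at the product end of the path. The step comes out with a -29.2 kcal/mol reaction energy between the minima at the two ends of the path, in electronic energy at B3LYP-D3(BJ)/def2-SVP in the gas phase. On the same geometries the more reliable ωB97M-V/def2-TZVP gives this step a reaction energy of -40.1 kcal/mol.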